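Two bonds have to be made in `[CH2:7]=[N+:1]=[N-:9].C[C:4]#[C:5]c1cccnc1>>C[C:4]1=[C:5](c2cccnc2)[CH2:7][N:1]=[N:9]1`: C7-C5 and N9-C4. Every pair of atoms bonded on the left stays bonded on the right, so nothing is broken outright. What we see changing in the drawing is bond order. C7-N1, drawn double in the diazo compound, drops to a single bond. C5-C4, drawn triple in the alkyne, stands as a double bond in the product.

Let us read the ends of each molecule. `[CH2:7]=[N+:1]=[N-:9]` has its methylene end at C7 and its terminal nitrogen at N9, with N1 between them. In `C[C:4]#[C:5]c1cccnc1`, C4 carries the methyl group and C5 carries the pyridine ring. So C7 joins the ring-bearing carbon, and N9 joins the methyl-bearing carbon. We then have `C[C:4]1=[C:5](c2cccnc2)[CH2:7][N:1]=[N:9]1`, with a five-membered ring of C4, C5, C7, N1 and N9.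

As drawn, from left to right, this step is a 1,3-dipolar cycloaddition of a diazo compound to an alkyne.

At the saddle point between the two sides, the reacting atoms form a ring of five atoms. We locate that saddle point and the minima on both sides by optimisation at B3LYP-D3(BJ)/def2-SVP in the gas phase, and every other level we bring in is a single point on those geometries. How high does the saddle point stand above the separated molecules? How far does that height differ from one level to another? And what is the reaction energy at each of these levels?

What follows is electronic energy at B3LYP-D3(BJ)/def2-SVP in the gas phase, with each barrier counted from the separated molecules, wherever nothing else is named.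

We take the shifts ahead of the barriers themselves. We begin with the level that keeps the basis set and omits the dispersion term. Set against B3LYP-D3(BJ)/def2-SVP, B3LYP/def2-SVP//B3LYP-D3(BJ)/def2-SVP raises the barrier, counted from the separated molecules, by 6.3 kcal/mol; both barriers are in electronic energy in the gas phase. Now we hold the functional and change the basis set. Set against B3LYP-D3(BJ)/def2-SVP, B3LYP-D3(BJ)/6-31G(d)//B3LYP-D3(BJ)/def2-SVP lowers the barrier, counted from the separated molecules, by 1.8 kcal/mol; both barriers are in electronic energy in the gas phase. Two other functionals come next, sharing one basis set between them. Set against B3LYP-D3(BJ)/def2-SVP, M06-2X/6-311+G(d,p)//B3LYP-D3(BJ)/def2-SVP raises the barrier, counted from the separated molecules, by 2.6 kcal/mol; both barriers are in electronic energy in the gas phase. The second of the pair goes on the board beside it. Set against B3LYP-D3(BJ)/def2-SVP, ωB97X-D/6-311+G(d,p)//B3LYP-D3(BJ)/def2-SVP raises the barrier, counted from the separated molecules, by 3.3 kcal/mol; both barriers are in electronic energy in the gas phase.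

With the shifts written up, we turn to the barriers themselves, in the same order of levels, with the geometry's own level at the head. On the geometries optimised at B3LYP-D3(BJ)/def2-SVP, the saddle point's and those of the minima on both sides, the barrier in electronic energy above the separated molecules in the gas phase comes to 16.0 kcal/mol at B3LYP-D3(BJ)/def2-SVP, 22.3 kcal/mol at B3LYP/def2-SVP, 14.2 kcal/mol at B3LYP-D3(BJ)/6-31G(d), 18.6 kcal/mol at M06-2X/6-311+G(d,p) and 19.3 kcal/mol at ωB97X-D/6-311+G(d,p).

Now we look at the far end of the path, with the drawn product set against the two reactants. For our step the calculation has a reaction energy of -52.8 kcal/mol in electronic energy between the separate, relaxed molecules of the two sides at B3LYP-D3(BJ)/def2-SVP in the gas phase. In the same order as before, we write down a reaction energy of -45.7 kcal/mol in electronic energy between the separate, relaxed molecules of the two sides at B3LYP/def2-SVP//B3LYP-D3(BJ)/def2-SVP in the gas phase. The next entry on the board is a reaction energy of -57.1 kcal/mol in electronic energy between the separate, relaxed molecules of the two sides at B3LYP-D3(BJ)/6-31G(d)//B3LYP-D3(BJ)/def2-SVP in the gas phase. Then we come to a reaction energy of -52.9 kcal/mol in electronic energy between the separate, relaxed molecules of the two sides at M06-2X/6-311+G(d,p)//B3LYP-D3(BJ)/def2-SVP in the gas phase, and we close the column with a reaction energy of -56.1 kcal/mol in electronic energy between the separate, relaxed molecules of the two sides at ωB97X-D/6-311+G(d,p)//B3LYP-D3(BJ)/def2-SVP in the gas phase.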